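Which bonds change when these two molecules react, and what does the energy do along the way?

Start at the reactant end of the path and look at the two structures, `C[N+:1](=[CH2:8])[N-:7]C(=O)C(F)(F)F` and `COC(=O)C[C:4]#[CH:6]`. Written as one step, they give `C[N+:1](=[CH2:8])[N-:7]C(=O)C(F)(F)F.COC(=O)C[C:4]#[CH:6]>>COC(=O)C[C:4]1=[CH:6][N:7](C(=O)C(F)(F)F)[N:1](C)[CH2:8]1`. The step drawn here, read from left to right, is a 1,3-dipolar cycloaddition of an azomethine imine to an alkyne.

Read the first structure atom by atom. N1 carries a methyl group and a formal positive charge, and it is double-bonded to the methylene carbon C8. N1 is also single-bonded to N7, which carries the formal negative charge and an acyl group: a carbonyl carbon bearing a trifluoromethyl group. C8, N1 and N7 make up a chain of three atoms. In the second structure, C4 and C6 are joined by a triple bond. C6 is the terminal carbon and holds a hydrogen; C4 holds a methylene group that leads on to the methyl ester.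

Now compare the two sides of the drawing. Two bonds form: C8-C4 and N7-C6. C8-N1 drops to a single bond. C4-C6 is drawn triple on the left and double on the right. The ring on the right side has five members, with two nitrogens side by side, and neither nitrogen carries a formal charge there.

The path can now be followed with numbers in hand. Unless the sentence names something else, read every energy as electronic energy at B3LYP-D3(BJ)/def2-SVP in the gas phase and every barrier as measured from the complex of the two partners. Bond orders are Wiberg bond orders in the IAO basis. The path has a single stage.

Look at the pairs C8 and C4, N7 and C6: once 1% of the stretch of the path in which the bonds change lies behind, the electronic energy at B3LYP-D3(BJ)/def2-SVP in the gas phase has come to 6.4 kcal/mol above the complex of the two partners; C8-C4 measures 2.74 Å (bond order 0.06), N7-C6 measures 2.58 Å (0.06).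

How high is the saddle point? The calculation gives a 12.9 kcal/mol barrier at B3LYP-D3(BJ)/def2-SVP in the gas phase, in electronic energy, above the complex of the two partners. Right beside it stands a 16.9 kcal/mol barrier at ωB97M-V/def2-TZVP//B3LYP-D3(BJ)/def2-SVP in the gas phase, in electronic energy, above the complex of the two partners.

Where does the transition state lie? The transition state is reached at 36% of the stretch of the path in which the bonds change.

What do C8-C4 and N7-C6 measure there? Once 36% of the stretch of the path in which the bonds change lies behind, the electronic energy at B3LYP-D3(BJ)/def2-SVP in the gas phase has come to 12.9 kcal/mol above the complex of the two partners; C8-C4 measures 2.20 Å (bond order 0.32), N7-C6 measures 2.28 Å (0.26).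

Is that an early or a late transition state? Early or late is judged here by the bond orders: on average the two forming bonds have come 28% of their way at the transition state (early under 40%, late over 60%), which makes it early; the place on the way, in per cent of the stretch, is a second measure.

Turn once more to the atoms of C8-C4 and N7-C6: once 100% of the stretch of the path in which the bonds change lies behind, the electronic energy at B3LYP-D3(BJ)/def2-SVP in the gas phase has come to 35.9 kcal/mol below the complex of the two partners; C8-C4 measures 1.53 Å (bond order 0.97), N7-C6 measures 1.53 Å (0.99).

The path goes on beyond the point at 100% of that stretch: the energy there is still 18.3 kcal/mol above the minimum at the product end of the path. The step as a whole has a reaction energy of -54.2 kcal/mol at B3LYP-D3(BJ)/def2-SVP in the gas phase, in electronic energy, between the minima at the two ends of the path.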